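`N#C[C:7]1=[C:3](c2ccc(Cl)cc2)[C@H:8]2O[C@@H:6]1[CH:9]=[CH:5]2>>N#C[c:7]1[c:3](-c2ccc(Cl)cc2)[cH:8]o[cH:6]1.[CH:5]#[CH:9]`

`N#C[C:7]1=[C:3](c2c(F)c(F)c(F)c(F)c2F)[C@H:8]2O[C@@H:6]1[CH:9]=[CH:5]2>>N#C[c:7]1[c:3](-c2c(F)c(F)c(F)c(F)c2F)[cH:8]o[cH:6]1.[CH:5]#[CH:9]`

One class holds both reactions shown: taken from left to right as drawn, either one is a retro-Diels-Alder loss of an alkyne from a 7-oxanorbornadiene to a furan.

Same frame in both: the 4-chlorophenyl member and the pentafluorophenyl member each have a left-hand side with two bridgehead carbons, C8 and C6, linked three ways: through the ring oxygen, through the alkene carbons C3 and C7, and through the alkene carbons C9 and C5. The cyano group stands on C7. On the right-hand side of each there are two separate molecules: a furan, whose five-membered ring is made of C8, C3, C7, C6 and the oxygen, and acetylene, made of C9 and C5.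

The bond changes are the same for both members. C8-C5 and C6-C9 break, and that cuts the C9 and C5 unit loose. The right-hand side has no bond between a new pair of atoms. Between atoms that stay bonded, C3-C7 drops to a single bond, C8-C3 and C7-C6 each rise to a double bond, and C9-C5 rises to a triple bond.

The one change between members is the aryl group on C3: a phenyl ring with one chlorine opposite its point of attachment, or a phenyl ring with fluorine on all five free positions. On the left-hand side, that group sits on an alkene carbon next to C8, which loses a bond. On the right-hand side, it sits on the same carbon, now part of the furan, and it stays apart from the acetylene.

A reaction energy is, for both members, the difference between the separate, relaxed molecules of the two sides, left-hand side subtracted from right-hand side; lower means further towards the negative; at 1.0 kcal/mol or less apart, two reaction energies are too close to call; structures are not part of the comparison: reactants and products are the gas-phase ones in both media; neither the kind of energy nor the level changes: each number is an electronic reaction energy at B3LYP-D3(BJ)/def2-SVP.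

The 4-chlorophenyl member has a reaction energy of 19.8 kcal/mol in the gas phase, the pentafluorophenyl member one of 19.0 kcal/mol: a difference of 0.8 kcal/mol, too close to call.

For the reaction energy in a conductor-like polarizable continuum model of acetonitrile the calculation returns 18.4 kcal/mol for the 4-chlorophenyl member and 17.2 kcal/mol for the pentafluorophenyl member: a difference of 1.2 kcal/mol, and the pentafluorophenyl member lies lower.

Run the pentafluorophenyl member's reaction forwards and the 4-chlorophenyl member's backwards, on paper: the energy of that exchange is the pentafluorophenyl member's reaction energy less the 4-chlorophenyl member's.

Putting the conductor-like model of acetonitrile in place of the gas phase shifts the 4-chlorophenyl member's reaction energy by -1.4 kcal/mol and the pentafluorophenyl member's by -1.8 kcal/mol; the difference was -0.8 kcal/mol and becomes -1.2 kcal/mol: a change of 0.4 kcal/mol.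

For this class the count runs over 202 pairs, which draw on 157 reactions: a reaction energy shifts by 1.0 kcal/mol in the median, a difference by 0.4 kcal/mol (sizes only); eight in ten differences change by 0.8 kcal/mol at most; of 108 pairs with a lower member in the gas phase, that member is still the lower in the conductor-like model of acetonitrile in 99, the other one in none, and the call is too close in 9; this pair was itself counted.

On a further pair from this class, the difference in the gas phase is kept as the estimate in the conductor-like model of acetonitrile, with 0.8 kcal/mol either way covering eight cases out of ten; the ranking is kept in 99 of 108 ranked pairs; the 0.4 kcal/mol of a difference compares with 1.0 kcal/mol for a reaction energy on its own: at least double; agreement between the two settings is counted; the accuracy of the continuum model is a separate matter.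

This pair: a change of 0.4 kcal/mol in the difference, within the 0.8 kcal/mol that covers eight pairs in ten; no ranking can be given in the gas phase; in the conductor-like model of acetonitrile the pentafluorophenyl member is the lower.

How often such an estimate holds was counted on some computed cases of the class; for further cases it may hold less often.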